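The forecaster thought at once of two double bonds closing to a four-membered ring. With labels on the reacting atoms, the reaction is `C[CH:5]=[C:2](O)O.C/[N:4]=[CH:9]\C>>C[N:4]1[C:2](O)(O)[CH:5](C)[CH:9]1C`. Partner A is `C[CH:5]=[C:2](O)O`, which bears C2 and C5, and partner B is `C/[CH:9]=[N:4]\C`, which bears N4 and C9. C2 bears two hydroxyl groups and is double-bonded to C5, which bears a methyl group. N4 and C9 each bear a methyl group and are joined by a double bond. In the drawn product, N4, C2, C5 and C9 make up a four-membered ring. C9-C5 and N4-C2 are the new bonds, while C2-C5 and C9-N4 each drop to a single bond.

The forecaster expected a strongly uneven transition state, since a suprafacial meeting of two two-electron components should be thermally disfavoured as a synchronous process. It reasoned that the two hydroxyl groups on C2 should push electron density onto C5. C5 should therefore attack the electrophilic imine carbon C9. Positive character should then build on C2 and negative character on N4. The nitrogen lone pair would then swing onto C2 to close the ring. The forecaster judged that these two events would merge into a single transition state. C9-C5 would be fairly advanced and N4-C2 would be much longer. The forecaster expected a barrier set by a forbidden-type path that makes a small ring from two closed-shell partners. It reasoned that C9-C5 well formed and N4-C2 barely begun would put the geometry midway between reactants and product. It concluded that the transition state would be central.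

For the energies, unless something else is named, an energy here is an electronic energy at ωB97M-V/def2-TZVP on geometries from B3LYP-D3(BJ)/def2-SVP in the gas phase, and a barrier is counted from the separated molecules. How high is the climb? On the geometries optimised at B3LYP-D3(BJ)/def2-SVP, the saddle point's and those of the minima on both sides, the barrier in electronic energy above the separated molecules in the gas phase comes to 42.6 kcal/mol at B3LYP-D3(BJ)/def2-SVP, 47.4 kcal/mol at M06-2X/def2-TZVP and 45.5 kcal/mol at ωB97M-V/def2-TZVP. The blind forecast of 32.0 kcal/mol for the barrier in electronic energy above the separated molecules at ωB97M-V/def2-TZVP//B3LYP-D3(BJ)/def2-SVP in the gas phase came out 13.5 kcal/mol too low.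

Where does that climb go? The 19.1 kcal/mol of electronic energy to distort partner A, the 27.3 kcal/mol of electronic energy to distort partner B and the electronic interaction energy of -3.8 kcal/mol between them add up to the barrier of 42.6 kcal/mol in electronic energy above the separated molecules at B3LYP-D3(BJ)/def2-SVP in the gas phase. The separated partners offer the HOMO of partner A at -5.5 eV at B3LYP-D3(BJ)/def2-SVP and the LUMO of partner B at 0.1 eV at B3LYP-D3(BJ)/def2-SVP. Their frontier orbitals pair up in two ways, and the gap from the HOMO of partner A to the LUMO of partner B at B3LYP-D3(BJ)/def2-SVP, 5.6 eV, is smaller than the gap from the HOMO of partner B to the LUMO of partner A at B3LYP-D3(BJ)/def2-SVP, 7.3 eV.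

Next come the atoms themselves. Charges are IAO charges and bond orders are Wiberg bond orders in the IAO basis, at B3LYP-D3(BJ)/def2-SVP. Between the two molecules, partner A has given up 0.50 e of charge at the transition state, and partner B has taken up 0.50 e of charge at the transition state. Atom by atom, the charges begin with N4 with a charge of -0.22 e at the reactant end of the path, set beside N4 with a charge of -0.61 e at the transition state. The ring carbon bearing the hydroxyl groups has C2 with a charge of 0.40 e at the reactant end of the path, set beside C2 with a charge of 0.59 e at the transition state.

The geometry comes next. The optimised saddle point has C9-C5 measuring 1.77 Å, on the way to C9-C5 measuring 1.56 Å at the product end of the path. The blind forecast of 2.15 Å for C9-C5 at the transition state came out 0.38 Å too long. The other new bond shows N4-C2 measuring 2.47 Å, on the way to N4-C2 measuring 1.44 Å at the product end of the path. The blind forecast of 2.50 Å for N4-C2 at the transition state came out 0.03 Å too long, which counts as a hit.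

How far have the bonds come at the saddle point? The calculation finds a C9-C5 bond order of 0.65 and an N4-C2 bond order of 0.11. The drawn double bonds stand at a C2-C5 bond order of 1.10 and a C9-N4 bond order of 1.23. C9-C5 has made 68% of its change in bond order, and N4-C2 has made 11% of its change in bond order. On average the two forming bonds stand at 39% of their change in bond order. The blind forecast that the transition state would be central does not hold: the saddle point is early.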